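`Fc1cc(F)cc(-[c:11]2[cH:3]cc[c:10]([O:5][CH2:2][CH:6]=[CH2:9])[cH:4]2)c1`

C10 of the central benzene ring carries O5, and O5 carries the allyl chain: C2 is the methylene on oxygen, C6 the middle carbon and C9 the methylene end of the double bond. C4 is the ring carbon between C10 and C11, and it bears one hydrogen. C11 carries a phenyl ring with two fluorine atoms, each meta to the carbon bonded to C11, and C3 is the ring carbon on the other side of C11. Worth noting for later: the other neighbour of C10 is an unlabelled ring carbon, also with one hydrogen. The step as drawn: `Fc1cc(F)cc(-[c:11]2[cH:3]cc[c:10]([O:5][CH2:2][CH:6]=[CH2:9])[cH:4]2)c1>>Fc1cc(F)cc([C:11]2=[CH:3]C=C[C:10](=[O:5])[C@H:4]2[CH2:9][CH:6]=[CH2:2])c1`. The step drawn here, read from left to right, is a Claisen-type [3,3]-sigmatropic rearrangement of an allyl vinyl or allyl aryl ether, sulfide or amine. Now the bonds: C4-C9 forms and O5-C2 breaks. C10-O5 rises to a double bond, C2-C6 rises to a double bond, and C6-C9 drops to a single bond. Inside the six-membered carbon ring, C4-C10 and C11-C4 each drop to a single bond, and C3-C11 rises to a double bond. At the saddle point C4, C10, O5, C2, C6 and C9 form a ring of six atoms, boat in shape. New in the product `[CH2:2]=[CH:6][CH2:9][C@@H:4]1[C:10](=[O:5])C=C[CH:3]=[C:11]1c1cc(F)cc(F)c1`: a cyclohexadienone with its ketone at C10, and a stereocentre at C4, which holds its hydrogen and the allyl chain through C9, with C2 as the open methylene end. The two barriers are taken from the reactant at its lowest located minimum; one level serves throughout, B3LYP-D3(BJ)/def2-SVP in the gas phase, for geometries and harmonic frequencies too; in this class one molecule passes through the saddle point. At absolute zero the vibrations still hold energy, the zero-point energy; its change up to the saddle point corrects the electronic barrier. -1.8 kcal/mol: that is the correction of this step, whose barrier is 37.2 kcal/mol in electronic energy and 35.4 kcal/mol with zero-point energy. The class is counted over 2,211 steps: their median correction is -1.4 kcal/mol, and four in five of them fall between -1.8 kcal/mol and -0.9 kcal/mol; the step told here lies at the lower end of that range. The rule to carry over: electronic barrier less 1.4 kcal/mol gives the barrier with zero-point energy, within 0.5 kcal/mol for at least four in five counted steps. What the median correction gives here, 35.8 kcal/mol, misses the computed 35.4 kcal/mol by 0.4 kcal/mol: inside the margin.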